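The forecaster could see structures and the bonds that change, and it could see no energy, no length and no charge. What lay open was this drawing: `[CH:7]#[N+:2][NH-:3].COC(=O)C[C:9]#[CH:6]>>COC(=O)C[c:9]1[cH:7][n:2][nH:3][cH:6]1`. The step drawn here, read from left to right, is a 1,3-dipolar cycloaddition of a nitrile imine to an alkyne. Partner A is `[CH:7]#[N+:2][NH-:3]`, which bears N2, N3 and C7, and partner B is `[CH:6]#[C:9]CC(=O)OC`, which bears C6 and C9.

What can anyone read off this drawing? The drawn product is a five-membered ring with a methylene arm that carries the ester group. Two bonds form, C7-C9 and N3-C6. C9 is the alkyne carbon that bears the methylene arm, and C6 is the terminal alkyne carbon that bears a hydrogen. In partner A, C7 is the carbon end and N3 is the nitrogen end with the formal negative charge, and N2 stands between them with the formal positive charge.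

What could be reasoned from that alone? The forecaster reasoned that the methylene spacer would keep the ester group from conjugating with the alkyne. The forecaster judged the alkyne close to an unactivated one. To the forecaster, C7 was the more nucleophilic end of the dipole. It thought the pairing of C7 with the substituted carbon C9 the less comfortable of the two possible orientations. The forecaster concluded that this pairing should raise the barrier a little. The forecaster expected C7 to reach toward C9 sooner, so C7-C9 should be the shorter forming bond and N3-C6 the longer one. The forecaster argued that both distances should stay far from their final values. It expected the alkyne to be only mildly bent and the dipole to stay close to linear. The forecaster inferred an early transition state from this, for a highly reactive dipole meeting a simple alkyne in a strongly exergonic ring formation.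

Each of these claims now needs its number, and a sceptic begins with the saddle point itself. Does one exist between the two ends of this step? The calculation finds a transition state with a single imaginary frequency of 414i cm-1. What does that motion do to the forming bonds? Of the stretching of the two forming bonds in the imaginary mode, C7-C9 makes up 65%. Along the path the bonds change in one stage.

The next thing to know is how close the reacting atoms stand. The saddle point has a C7-C9 distance of 2.33 Å at the transition state, set against a C7-C9 distance of 1.42 Å at the product end of the path. The blind forecast of 2.25 Å for C7-C9 at the transition state proved 0.08 Å too short, which counts as a hit. The other new bond needs the same two distances. The optimised structure has an N3-C6 distance of 2.39 Å, set against an N3-C6 distance of 1.36 Å at the product end of the path. The blind forecast of 2.45 Å for N3-C6 at the transition state proved 0.06 Å too long, which counts as a hit.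

Cost is the next question, and a convention has to stand before any energy. Energies are given in free energy (low modes after Grimme, 1 M) at ωB97M-V/def2-TZVP//B3LYP-D3(BJ)/def2-SVP in the gas phase and a barrier is counted from the complex of the two partners, unless something else is named. What goes into the climb, in distortion and in attraction between the partners? The 11.0 kcal/mol of electronic energy to distort partner A, the 7.1 kcal/mol of electronic energy to distort partner B and the electronic interaction energy of -12.6 kcal/mol between them add up to the barrier of 5.5 kcal/mol in electronic energy above the separated molecules at B3LYP-D3(BJ)/def2-SVP in the gas phase. Which partner pays the greater share of the bending? The electronic distortion energy of partner B at B3LYP-D3(BJ)/def2-SVP in the gas phase, 7.1 kcal/mol, is smaller than that of partner A, 11.0 kcal/mol. That leaves the height of the step itself. The calculation arrives at a barrier that comes to 16.8 kcal/mol in free energy (low modes after Grimme, 1 M) above the complex of the two partners at ωB97M-V/def2-TZVP//B3LYP-D3(BJ)/def2-SVP in the gas phase. The blind forecast of 15.0 kcal/mol for the barrier in free energy (low modes after Grimme, 1 M) above the complex of the two partners at ωB97M-V/def2-TZVP//B3LYP-D3(BJ)/def2-SVP in the gas phase proved 1.8 kcal/mol too low, which counts as a hit. And what waits at the far end of the path? Next comes a reaction energy that comes to -96.2 kcal/mol in free energy (low modes after Grimme, 1 M) between the minima at the two ends of the path at ωB97M-V/def2-TZVP//B3LYP-D3(BJ)/def2-SVP in the gas phase.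

One question remains, the look of the saddle point, and it needs a definition. Charges are IAO charges and bond orders are Wiberg bond orders in the IAO basis, at B3LYP-D3(BJ)/def2-SVP. How far have the bonds come? The structure shows C7-C9 with a bond order of 0.23 at the transition state and N3-C6 with a bond order of 0.22. The multiple bonds of the partners appear as C7-N2 with a bond order of 2.15 and C9-C6 with a bond order of 2.63. Set against the two ends of the path, C7-C9 stands at 18% of its change in bond order, and N3-C6 stands at 17% of its change in bond order. The two forming bonds have made 17% of their change in bond order on average. The blind forecast that the transition state would be early holds: this is an early transition state.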